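`C[C:9](=[CH2:5])[CH2:2][S@:7](C)=[N:3]C(=O)C(F)F`

A difluoroacetyl group sits on nitrogen N3, a methyl group on sulfur S7, and a further methyl group on C9, the central carbon of the allyl unit between the methylene carbons C2 and C5. The whole step is drawn as `C[C:9](=[CH2:5])[CH2:2][S@:7](C)=[N:3]C(=O)C(F)F>>C[C:9]([CH2:5][N:3](C(=O)C(F)F)[S:7]C)=[CH2:2]`. The step drawn here, read from left to right, is a [2,3] rearrangement of an allyl sulfilimine to an N-allyl sulfenamide. The reactant is one open-chain molecule whose reacting atoms run in the sequence N3, S7, C2, C9, C5, with N3 and C5 at the two ends of that chain. The product is again one open-chain molecule, an amide-type nitrogen N3 bearing the difluoroacetyl group, the allyl carbon C5 and sulfur S7. C5-N3 is the new bond on the product side, and C2-S7 is the bond that is gone. Within the three-carbon unit, C5-C9 drops to a single bond and C9-C2 rises to a double bond, and C2 is the terminal methylene of the product. The link between sulfur and nitrogen is drawn double in the reactant and single in the product. Sulfur S7 is drawn as a stereocentre in the reactant and bears no stereo mark in the product, where it is two-coordinate. The level is B3LYP-D3(BJ)/def2-SVP in the gas phase, for geometries and harmonic frequencies too; the two reaction energies told here are taken between the reactant and the product, each at its lowest located minimum, as the product side's energy less the reactant side's; throughout this class one molecule becomes another. For this step the calculation gives a reaction energy of -25.7 kcal/mol in electronic energy and of -24.5 kcal/mol with zero-point energy: its correction is +1.2 kcal/mol. With the count of molecules unchanged no vibration is won from free motion or lost to it; each vibration holds zero-point energy even at absolute zero, and the correction comes from how stiff the vibrations are on either side. Across all classes, over 17,607 computed steps in which one molecule becomes another (none larger than 26 non-hydrogen atoms), the corrections have their median at 0.0 kcal/mol; -0.9 kcal/mol to +1.9 kcal/mol holds four in five; a step of an unknown class can go by the rule by the count of molecules: its electronic reaction energy alone, with a margin of 1.9 kcal/mol. Taken by itself, this class has 70 counted steps with a median correction of +1.1 kcal/mol, and +0.6 kcal/mol to +1.3 kcal/mol holds four in five; this step's own correction lies inside that range. For a further step of the class: add 1.1 kcal/mol to its electronic reaction energy to obtain the one with zero-point energy; margin 0.5 kcal/mol (how far that range reaches from its median: at least four in five of the counted steps stay within that margin); it is the correction's spread that the margin measures: how accurate the reaction energy is at this level is another matter. On this step the rule by the count of molecules adds nothing: -25.7 kcal/mol against -24.5 kcal/mol computed, 1.2 kcal/mol apart, inside the count's margin of 1.9 kcal/mol. The class's rule, worked likewise: -25.7 kcal/mol plus 1.1 kcal/mol gives -24.6 kcal/mol, and that lies 0.1 kcal/mol from the computed -24.5 kcal/mol, inside the class's margin of 0.5 kcal/mol; on this step the class's rule is the closer of the two. A basis as small as def2-SVP describes oxidised sulfur poorly. This step's electronic reaction energy is better taken from ωB97M-V/def2-TZVP, which on the same geometries gives -16.3 kcal/mol.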